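Start at the reactant end of the path, where every bond still stands as drawn: `COC(=O)[N-:2][N+:7](C)=[CH2:9].C[C:8](C=O)=[CH2:4]>>COC(=O)[N:2]1[N:7](C)[CH2:9][CH2:4][C@@:8]1(C)C=O`. The step drawn here, read from left to right, is a 1,3-dipolar cycloaddition of an azomethine imine to an alkene.

A sceptic trusts the drawing for what the drawing can show, and for nothing else. N2 is bonded to N7. N2 carries the negative formal charge and a methoxycarbonyl group. N7 carries the positive formal charge and a methyl group, and it is doubly bonded to the methylene carbon C9. In the other molecule, C8 bears a methyl group and the formyl group, and it is doubly bonded to the methylene carbon C4. The labels show the work to be done: C9-C4 forms, N2-C8 forms, C9-N7 drops to a single bond and C4-C8 drops to a single bond. The product as drawn contains a five-membered ring.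

The drawing gives no energies and no sequence, and for those the calculation has to speak. Its terms come in here: here the level is B3LYP-D3(BJ)/def2-SVP in the gas phase, energies are told in electronic energy and a barrier is measured from the complex of the two partners, save where something else is named. Also, by bond order is meant the Wiberg bond order in the IAO basis, by charge the IAO charge.

How far apart do C9 and C4 stand on the path, and N2 and C8? 25% of the way along the stretch of the path in which the bonds change, the electronic energy at B3LYP-D3(BJ)/def2-SVP in the gas phase lies 4.8 kcal/mol above the complex of the two partners; C9-C4 measures 2.28 Å (bond order 0.27), N2-C8 measures 2.49 Å (0.12).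

Where does the transition state lie on the stretch that forms C9-C4 and N2-C8? The transition state is reached at 32% of the stretch of the path in which the bonds change. Its shape, with the formyl group on C8 as the reference group, is endo and s-cis.

What does it cost to bring C9 and C4 to that point? The calculation finds a barrier that comes to 5.2 kcal/mol in electronic energy above the complex of the two partners at B3LYP-D3(BJ)/def2-SVP in the gas phase. Beside it stands a barrier that comes to 9.7 kcal/mol in electronic energy above the complex of the two partners at ωB97M-V/def2-TZVP//B3LYP-D3(BJ)/def2-SVP in the gas phase.

Do C9-C4 and N2-C8 change together, or one after the other? Along the path N2-C8 lags behind C9-C4.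

And what do the lengths and bond orders of C9-C4 and N2-C8 say further along? 98% of the way along the stretch of the path in which the bonds change, the electronic energy at B3LYP-D3(BJ)/def2-SVP in the gas phase lies 22.9 kcal/mol below the complex of the two partners; C9-C4 measures 1.54 Å (bond order 0.97), N2-C8 measures 1.64 Å (0.82). From the point at 98% of that stretch the energy has 11.3 kcal/mol yet to fall to the minimum at the product end of the path. The calculation gives a reaction energy that comes to -34.2 kcal/mol in electronic energy between the minima at the two ends of the path at B3LYP-D3(BJ)/def2-SVP in the gas phase.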